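Structures as drawn: `[CH:3]#[N+:5][CH2-:7].C1C[C:2](=[O:9])C1>>C1C[C:2]2(C1)[CH:3]=[N:5][CH2:7][O:9]2`. C3 carries one hydrogen and stands triple-bonded to N5, which has the formal positive charge. C7 is a methylene end on N5 and has the formal negative charge. The other partner is a ketone in a four-membered ring. C2 is its carbonyl carbon, with a ring methylene on each side, and O9 is its oxygen.

Two bonds form: C3-C2 and C7-O9. C2-O9 drops to a single bond, and C3-N5 drops from a triple to a double bond. A five-membered ring closes through C2, C3, N5, C7 and O9, and C2 becomes a spiro centre shared with the four-membered ring. C3 keeps its hydrogen, C7 keeps both of its hydrogens, and the product as drawn has no formal charges.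

As drawn, from left to right, this step is a 1,3-dipolar cycloaddition of a nitrile ylide to a carbonyl group.

Reminder to self: one saddle point can go by several correct numbers. What do I mean when I write "the barrier" for this step? How high is it under one stated convention? How far does the value move on the same geometries when the energies come from other levels? What happens when a continuum medium is added?

The convention for these notes comes first: the level is ωB97M-V/def2-TZVP//B3LYP-D3(BJ)/def2-SVP in the gas phase and the energies are given in electronic energy, unless something else is named; a barrier is counted from the separated molecules. That convention gives the step a 4.8 kcal/mol barrier in electronic energy above the separated molecules at ωB97M-V/def2-TZVP//B3LYP-D3(BJ)/def2-SVP in the gas phase.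

Now the other levels, all on the same structures. With the saddle point and the minima on both sides kept as optimised at B3LYP-D3(BJ)/def2-SVP, the barrier in electronic energy above the separated molecules in the gas phase comes to 3.7 kcal/mol at B3LYP-D3(BJ)/def2-SVP, 2.5 kcal/mol at M06-2X/6-31G(d), 4.9 kcal/mol at M06-2X/def2-TZVP, 5.3 kcal/mol at ωB97X-D/6-311+G(d,p) and 4.8 kcal/mol at ωB97M-V/def2-TZVP.

Each value can also be read as a shift against the level that produced the geometries. Taking these one at a time, set against B3LYP-D3(BJ)/def2-SVP, M06-2X/6-31G(d)//B3LYP-D3(BJ)/def2-SVP lowers the barrier, counted from the separated molecules, by 1.2 kcal/mol, both in electronic energy in the gas phase. Next in line, set against B3LYP-D3(BJ)/def2-SVP, M06-2X/def2-TZVP//B3LYP-D3(BJ)/def2-SVP raises the barrier, counted from the separated molecules, by 1.2 kcal/mol, both in electronic energy in the gas phase. The third entry goes the same way in form: set against B3LYP-D3(BJ)/def2-SVP, ωB97X-D/6-311+G(d,p)//B3LYP-D3(BJ)/def2-SVP raises the barrier, counted from the separated molecules, by 1.6 kcal/mol, both in electronic energy in the gas phase.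

What about the medium? Four entries remain, two continuum models for each of two solvents. The first solvent gives this pair: going from the gas phase to a conductor-like polarizable continuum model of acetonitrile at B3LYP-D3(BJ)/def2-SVP, in electronic energy, moves the barrier, counted from the separated molecules, by 0.3 kcal/mol, which counts as about the same, and going from the gas phase to the SMD (solvation model based on density) continuum model of acetonitrile at B3LYP-D3(BJ)/def2-SVP, in electronic energy, moves the barrier, counted from the separated molecules, by 0.9 kcal/mol, which counts as about the same. The second solvent gives the other pair: going from the gas phase to a conductor-like polarizable continuum model of toluene at B3LYP-D3(BJ)/def2-SVP, in electronic energy, moves the barrier, counted from the separated molecules, by 0.2 kcal/mol, which counts as about the same, and going from the gas phase to the SMD (solvation model based on density) continuum model of toluene at B3LYP-D3(BJ)/def2-SVP, in electronic energy, moves the barrier, counted from the separated molecules, by 0.8 kcal/mol, which counts as about the same.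

Where does the step lead, once the spiro ring stands?

The step shows a reaction energy in electronic energy between the minima at the two ends of the path at B3LYP-D3(BJ)/def2-SVP in the gas phase that comes to -45.3 kcal/mol. The step has a reaction energy in electronic energy between the minima at the two ends of the path at ωB97M-V/def2-TZVP//B3LYP-D3(BJ)/def2-SVP in the gas phase that comes to -52.3 kcal/mol.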